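The drawn reaction is `C[Si](C)(C)C[C:3]#[N+:4][CH-:5][C:1](C)=[O:6]>>C[Si](C)(C)C[c:3]1[o:6][c:1](C)[cH:5][n:4]1`. C3 carries a trimethylsilylmethyl group and is triply bonded to N4, which bears the formal positive charge. C5, next to N4, carries one hydrogen and the formal negative charge. C1, next to C5, carries a methyl group and the carbonyl oxygen O6. As drawn, from left to right, this step is a ring closure of a C-acyl nitrile ylide to an oxazole. The product as drawn is a five-membered ring. Read from the two ends, C3-O6 is the one new bond, and the drawing shows none that breaks. C1-O6 drops to a single bond, C3-N4 drops to a double bond, and C5-C1 gains double-bond character.

The drawing settles nothing further, so what has to be known next? For all that comes, the bond orders are of Wiberg's kind, in the IAO basis and the charges are IAO charges, at B3LYP-D3(BJ)/def2-SVP. How close are C3 and O6 at the saddle point? The calculation locates a transition state with a single imaginary frequency of 156i cm-1, and the optimised structure has a C3-O6 distance of 2.40 Å at the transition state. The distance to set beside it is a C3-O6 distance of 1.36 Å at the product end of the path.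

A distance alone is thin evidence, so how far has the new bond come when judged by bond order? The saddle point has C3-O6 with a bond order of 0.20 at the transition state, and C3-O6 has made 13% of its change in bond order. And what of C5-C1, C3-N4 and C1-O6? Here the structure shows C5-C1 with a bond order of 1.32, C3-N4 with a bond order of 2.22 and C1-O6 with a bond order of 1.52. Where does that put the saddle point between the two ends? The transition state is early.

Has charge shifted on the two atoms that meet by this point? O6 carries -0.53 e on O6 at the reactant end of the path and -0.53 e on O6 at the transition state. C3 carries 0.14 e on C3 at the reactant end of the path and 0.21 e on C3 at the transition state.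

Two questions remain: how high is the climb, and where does the step end? The level is ωB97M-V/def2-TZVP//B3LYP-D3(BJ)/def2-SVP in the gas phase and the energies are given in electronic energy, unless something else is named; a barrier is counted from the reactant at its lowest located minimum. For this step the calculation gives a 0.6 kcal/mol barrier in electronic energy above the reactant at its lowest located minimum at ωB97M-V/def2-TZVP//B3LYP-D3(BJ)/def2-SVP in the gas phase. The computed end point of the step is a reaction energy of -42.2 kcal/mol in electronic energy between the separate, relaxed molecules of the two sides at ωB97M-V/def2-TZVP//B3LYP-D3(BJ)/def2-SVP in the gas phase.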